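`CO[C:1](=[S:4])[O:8][c:6]1ccccc1>>CO[C:1]([S:4][c:6]1ccccc1)=[O:8]`

`CO[C:1](=[S:4])[O:8][c:6]1ccc(-c2ccc(C#N)cc2)cc1>>CO[C:1]([S:4][c:6]1ccc(-c2ccc(C#N)cc2)cc1)=[O:8]`

Each of the two reactions drawn here, read from left to right, is a 1,3 shift of an aryl group from oxygen to sulfur in O-aryl thiono compounds.

Both reactions share the same core: a central carbon, C1, carries a methoxy group, a double bond to sulfur S4 and a single bond to oxygen O8, and O8 is joined to an aryl ring through the ring carbon C6. The methoxy group comes through untouched in both. In each reaction the aryl ring is handed from O8 to S4: the C6-S4 bond forms and the C6-O8 bond breaks. In the same step, O8-C1 rises to a double bond and C1-S4 drops to a single bond.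

The hydrogen member is the plain phenyl compound, with a hydrogen on the ring carbon opposite C6. The 4-cyanophenyl member has a second benzene ring on that same ring carbon, and this second ring bears a cyano group on the carbon opposite the link between the rings. That is the one change between the two. The changed position is neither a reacting atom nor next to one: two ring carbons lie between it and C6 on each side.

Each product is an isomer of its reactant. C1 now carries the methoxy group, a double bond to O8 and a single bond to S4, and S4 carries the aryl ring.

The zero of both barriers is the reactant at its lowest located minimum; which barrier is the lower is said only for gaps over 1.0 kcal/mol; each structure is the one optimised at B3LYP-D3(BJ)/def2-SVP, whatever the level of its energy; the numbers compared are electronic energies in the gas phase. At B3LYP/def2-SVP one finds a barrier of 44.2 kcal/mol for the hydrogen member and of 43.0 kcal/mol for the 4-cyanophenyl member: the 4-cyanophenyl member has the lower barrier, by 1.2 kcal/mol. At B3LYP-D3(BJ)/def2-SVP, the hydrogen member has a barrier of 44.0 kcal/mol and the 4-cyanophenyl member one of 43.0 kcal/mol; the gap, 1.0 kcal/mol, is too close to call. Set against B3LYP/def2-SVP, B3LYP-D3(BJ)/def2-SVP moves the hydrogen member's barrier by -0.2 kcal/mol and the 4-cyanophenyl member's by 0.0 kcal/mol; the gap, the 4-cyanophenyl member's barrier less the hydrogen member's, goes from -1.2 kcal/mol to -1.0 kcal/mol: a move of 0.2 kcal/mol. With 43 pairs of 48 reactions of this class counted, 0.3 kcal/mol is the median size of a barrier's move and 0.1 kcal/mol that of a gap's; eight of ten gaps move by 0.6 kcal/mol or less; where the gap is called at B3LYP/def2-SVP, in 15 pairs, the order holds at B3LYP-D3(BJ)/def2-SVP in 13, turns in none and is too close to call in 2; this pair is among those counted. For a further pair of this class, the estimate of the gap at B3LYP-D3(BJ)/def2-SVP is the gap at B3LYP/def2-SVP, to within 0.6 kcal/mol in eight cases of ten; the barriers themselves move at least twice as far: 0.3 kcal/mol in the median against 0.1 kcal/mol; what is counted is what the change of level does to a pair's gap, not the error of either level. The gap of this pair moves by 0.2 kcal/mol, which lies within the 0.6 kcal/mol that covers eight cases of ten; the order of the two is called at B3LYP/def2-SVP and too close to call at B3LYP-D3(BJ)/def2-SVP.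

How often such an estimate holds was counted on some computed cases of the class; for further cases it may hold less often.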